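Two bonds have to be made in `C/[N:4]=[N+:2](\C)[N-:1]c1cc(F)cc(F)c1.C[C:7]#[CH:9]>>C[N:4]1[N:2](C)[N:1](c2cc(F)cc(F)c2)[C:7](C)=[CH:9]1`, N4-C9 and N1-C7, and none has to be broken outright. The three-nitrogen chain of `C/[N:4]=[N+:2](\C)[N-:1]c1cc(F)cc(F)c1` supplies one end of each new bond. N4 carries a methyl group and stands in a double bond to N2. N2 carries a second methyl group and a formal positive charge. N1 carries the formal negative charge and the difluorophenyl group, whose two fluorine atoms stand meta to the nitrogen. The other reactant, `[CH:9]#[C:7]C`, offers the triple bond C9-C7. C7 bears a methyl group and C9 bears the terminal hydrogen. The pairing of the ends can be read off the product: N4 bonds to C9, the carbon with the hydrogen, and N1 bonds to C7, the carbon with the methyl group. As the new bonds appear, N4-N2 drops to a single bond and C9-C7 drops to a double bond. The drawn change is a cycloaddition of a three-atom chain across a triple bond. The product `C[C:7]1=[CH:9][N:4](C)[N:2](C)[N:1]1c1cc(F)cc(F)c1` is a neutral five-membered ring of three nitrogen atoms in a row and two carbon atoms. Each of N4, N2 and N1 has three single bonds, and the formal charges on N2 and N1 are gone. The difluorophenyl group on N1 and the methyl group on C7 stand on neighbouring ring atoms, as do the methyl groups on N4 and N2. The methyl groups and the difluorophenyl ring are carried through unchanged as drawn. In the calculation, the reacting atoms at the transition state form a ring of five atoms.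

Energies are electronic, at B3LYP-D3(BJ)/def2-SVP; the barrier is counted from the complex of the two partners; each number in a solvent rests on single points at the gas-phase geometries and is set against the gas phase; 0.5 kcal/mol or less counts as about the same. For this cycloaddition the calculation finds a barrier of 22.1 kcal/mol in the gas phase. With the conductor-like model, acetonitrile raises the barrier by 0.8 kcal/mol; toluene raises it by 0.4 kcal/mol: the second counts as about the same as in the gas phase. With SMD, acetonitrile raises the barrier by 0.5 kcal/mol; toluene leaves it unchanged to the tenth of a kcal/mol: both count as about the same as in the gas phase. For each solvent the two continuum models, the conductor-like one and SMD, give barriers within 0.5 kcal/mol of each other. By charge is meant the IAO charge. As drawn, the labelled atoms are N4, N2 and N1 of the three-nitrogen chain and C7 and C9 of the triple bond; at them N4-C9 and N1-C7 form, N4-N2 drops to a single bond and C9-C7 drops to a double bond. Signs aside, the labelled atoms bear 0.24 e less charge at the transition state than at the reactant end of the path. Of every 100 steps computed alike whose labelled atoms bear over 0.10 e less charge, signs aside, at the transition state, acetonitrile in the conductor-like model lowers the barrier in 31, leaves it about the same in 35 and raises it in 34: this step is one of the 34 with the higher barrier; in SMD acetonitrile leaves this step's barrier about the same.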